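Notes to self on the step `CN(C)/[CH:9]=[CH:7]/[CH:8]=[CH2:4].O=[N+]([O-])[CH:5]=[CH2:1]>>CN(C)[C@H:9]1[CH:7]=[CH:8][CH2:4][C@H:5]([N+](=O)[O-])[CH2:1]1`. Start with what sits where. In the diene `[CH2:4]=[CH:8]/[CH:7]=[CH:9]/N(C)C` the dimethylamino group is on C9, one end of the four-carbon chain that runs through C7 and C8 to the plain methylene end C4. In the dienophile `[CH2:1]=[CH:5][N+](=O)[O-]` the nitro group is on C5, and C1 is an unsubstituted methylene end. Two bonds form: C4-C5 forms and C9-C1 forms, so a six-membered ring closes. C8-C7 rises to a double bond, while C4-C8, C7-C9 and C5-C1 each drop to a single bond. At the transition state the reacting atoms form a ring of six atoms, and this is the exo path.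

From the structures alone, the forecaster reasoned that the amino group pushes electron density into the diene while the nitro group should pull density out of the alkene. The forecaster thought that this push and pull would polarise the transition state, so the climb should be easier than for an unactivated pair. It reasoned that the exo approach would cost something extra. For the reaction energy, the forecaster argued that swapping two pi bonds for two sigma bonds should release a great deal, and it thought that lost conjugation in both partners would trim that slightly.

Convention for what comes next: energies are given in electronic energy at ωB97M-V/def2-TZVP//B3LYP-D3(BJ)/def2-SVP in the gas phase, unless something else is named, and a barrier is counted from the separated molecules. For this saddle point the calculation gives a barrier in electronic energy above the separated molecules at ωB97M-V/def2-TZVP//B3LYP-D3(BJ)/def2-SVP in the gas phase that comes to 15.6 kcal/mol. On the height of the climb, the blind forecast of 11.0 kcal/mol for the barrier in electronic energy above the separated molecules at ωB97M-V/def2-TZVP//B3LYP-D3(BJ)/def2-SVP in the gas phase was 4.6 kcal/mol too low. Product against reactants comes out as a reaction energy in electronic energy between the separate, relaxed molecules of the two sides at ωB97M-V/def2-TZVP//B3LYP-D3(BJ)/def2-SVP in the gas phase that comes to -42.8 kcal/mol. The blind forecast of -38.0 kcal/mol for the reaction energy in electronic energy between the separate, relaxed molecules of the two sides at ωB97M-V/def2-TZVP//B3LYP-D3(BJ)/def2-SVP in the gas phase was 4.8 kcal/mol too high.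

Now the other numbers for the same saddle point. Moving the zero to the pair that the two molecules form, I get a barrier in electronic energy above the complex of the two partners at ωB97M-V/def2-TZVP//B3LYP-D3(BJ)/def2-SVP in the gas phase that comes to 18.6 kcal/mol. Then the level of theory: with the saddle point and the minima on both sides kept as optimised at B3LYP-D3(BJ)/def2-SVP, the barrier in electronic energy above the separated molecules in the gas phase comes to 8.9 kcal/mol at B3LYP-D3(BJ)/def2-SVP, 13.3 kcal/mol at B3LYP-D3(BJ)/def2-TZVP, 6.7 kcal/mol at PBE0-D3(BJ)/def2-SVP, 10.0 kcal/mol at PBE0-D3(BJ)/def2-TZVP and 15.6 kcal/mol at ωB97M-V/def2-TZVP. Against the geometry's own level, taking the bigger basis, set against B3LYP-D3(BJ)/def2-SVP, B3LYP-D3(BJ)/def2-TZVP//B3LYP-D3(BJ)/def2-SVP raises the barrier, counted from the separated molecules, by 4.4 kcal/mol, both in electronic energy in the gas phase. Swapping the functional only, set against B3LYP-D3(BJ)/def2-SVP, PBE0-D3(BJ)/def2-SVP//B3LYP-D3(BJ)/def2-SVP lowers the barrier, counted from the separated molecules, by 2.2 kcal/mol, both in electronic energy in the gas phase. Changing both, set against B3LYP-D3(BJ)/def2-SVP, PBE0-D3(BJ)/def2-TZVP//B3LYP-D3(BJ)/def2-SVP raises the barrier, counted from the separated molecules, by 1.1 kcal/mol, both in electronic energy in the gas phase.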